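The reactant `C/C=C(\N)[C:5](O)([OH:6])[CH3:8]` carries four groups on C5: the methyl carbon C8, the hydroxyl oxygen O6 with its hydrogen H6, a second hydroxyl group, and an alkenyl carbon that bears an amino group and is doubly bonded to a carbon with a methyl group. On the product side stand `C/C=C(\N)[C:5](O)=[O:6]` and `[CH4:8]`. Setting the two drawings side by side gives the bookkeeping. C5-C8 breaks, O6-H6 breaks, and C8-H6 forms, so the methyl group leaves as methane with the hydrogen that O6 gave up. C5-O6 rises to a double bond, which makes the carbon of the former diol the carbon of a carboxylic acid. The atoms H6, O6, C5 and C8 are the only ones whose bonds change, and at the saddle point they form a ring of four atoms.

What would one expect for such a ring from the drawings alone? The forecaster reasoned that the second hydroxyl group and the amino-substituted alkenyl group should support the developing carbon-oxygen double bond, and that this would bring the barrier down somewhat. The forecaster argued that hydrogen transfer to a carbon that is giving up its bond to C5 should nevertheless be costly, that the hydrogen would have to sit between two heavy atoms in a bent arrangement, and that a methyl carbon should be a poor acceptor. On the geometry, the forecaster thought that oxygen would release its hydrogen readily as the carbonyl group develops, so that O6-H6 should be clearly stretched. The forecaster expected the new bond to C8 to be long at the saddle point, because it pictured the methyl carbon as becoming carbanion-like only with the lengthening of C5-C8. From this the forecaster concluded that O6-H6 would be further along than C8-H6.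

For the four-membered ring the calculation gives lengths of 1.50 Å for C8-H6 and 1.20 Å for O6-H6 and 2.20 Å for C5-C8 at the transition state. On the forming bond: the forecast of 1.45 Å for C8-H6 was 0.05 Å too short, which counts as a hit. On the bond from oxygen to hydrogen: the forecast of 1.25 Å for O6-H6 was 0.05 Å too long, which counts as a hit. How far has each bond changed at this geometry? A convention is needed here: bond orders are Wiberg bond orders in the IAO basis and charges are IAO charges, at B3LYP-D3(BJ)/def2-SVP on the data set's geometries. For the two bonds that break, the calculation gives that C5-C8 has made 66% of its change in bond order at the transition state, and that O6-H6 has made 53% of its change in bond order. For the bond that forms, C8-H6 has made 30% of its change in bond order. On the two bonds of the methyl carbon: at the transition state, C8-H6 is less advanced than C5-C8. On the two bonds of H6: the blind forecast that O6-H6 would be further along than C8-H6 at the transition state has the numbers leaning in its favour: they put O6-H6 ahead, though not by enough on every measure for a firm call. How is the charge distributed over carbon and hydrogen in the ring? The calculation gives a charge of -0.68 e on C8 at the transition state and a charge of 0.34 e on H6. The carbon-oxygen bond that becomes the carbonyl group shows a bond order of 1.15 for C5-O6. As to the position of the saddle point between the two sides, the transition state is central.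

The remaining questions concern energy, and energies are given in electronic energy at B3LYP-D3/TZVP in the gas phase, unless something else is named, and a barrier is counted from the reactant as the data set optimised it on its own. Bond orders and charges are ours, at B3LYP-D3(BJ)/def2-SVP on the geometries of the RGD1 data set; the energies are that set's own, at B3LYP-D3/TZVP; the set assigned the saddle point to this reaction with a trained classifier, and it reports no path followed from it at a DFT level. For the height of the saddle point the calculation gives a 74.9 kcal/mol barrier in electronic energy at B3LYP-D3/TZVP in the gas phase (above the reactant as the data set optimised it on its own). On this barrier: the blind forecast of 68.0 kcal/mol for the barrier in electronic energy at B3LYP-D3/TZVP in the gas phase (above the reactant as the data set optimised it on its own) was 6.9 kcal/mol too low. Comparing the diol with the acid and methane, the calculation gives a reaction energy of -10.6 kcal/mol in electronic energy at B3LYP-D3/TZVP in the gas phase (between the molecules of the two sides, each as the data set optimised it on its own). For the back reaction, in which methane adds to the carbonyl group of the acid, the calculation gives an 85.6 kcal/mol reverse barrier in electronic energy at B3LYP-D3/TZVP in the gas phase (above the separate products, each as the data set optimised it on its own).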